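In the azide `CC(C)(C)[N:3]=[N+:8]=[N-:1]` a tert-butyl group sits on N3, N8 stands in the middle of the three nitrogen atoms, and the terminal atom N1 carries no group at all. In the alkene `C/[CH:6]=[CH:5]/[N+](=O)[O-]` a nitro group sits on C5 and a methyl group on C6, and each of these two carbon atoms also bears one hydrogen. The step as drawn is `CC(C)(C)[N:3]=[N+:8]=[N-:1].C/[CH:6]=[CH:5]/[N+](=O)[O-]>>CC(C)(C)[N:3]1[N:8]=[N:1][C@@H:6](C)[C@@H:5]1[N+](=O)[O-]`.

The step drawn here, read from left to right, is a 1,3-dipolar cycloaddition of an azide to an alkene.

Two bonds form, N3-C5 and N1-C6. Both join the azide to the alkene, one at each end of the three nitrogen atoms. Read off the product, they close a ring of five atoms, in the sequence N3, N8, N1, C6, C5. In that ring the tert-butyl group stays on N3, next to C5 with its nitro group, and the methyl group stays on C6, next to N1. C5-C6 drops to a single bond, and so does N3-N8; both are drawn double on the left and single on the right. N8-N1 is drawn double on both sides.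

The drawing leaves open how high the barrier stands, where the transition state lies on the path, and how far the two forming bonds have come there. For the energies below, unless something else is named, barriers are counted from the complex of the two partners and given in electronic energy, in the gas phase, at B3LYP-D3(BJ)/def2-SVP. Throughout, the bond orders are of Wiberg's kind, in the IAO basis. The path has a single stage.

The atom pairs to watch are N3 with C5 and N1 with C6. 4% of the way along the stretch of the path in which the bonds change, the electronic energy at B3LYP-D3(BJ)/def2-SVP in the gas phase lies 9.5 kcal/mol above the complex of the two partners; N3-C5 measures 2.50 Å (bond order 0.06), N1-C6 measures 2.53 Å (0.07).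

The height of the path comes next. How high is the barrier? The climb comes out in the calculation as a 21.3 kcal/mol barrier in electronic energy above the complex of the two partners at B3LYP-D3(BJ)/def2-SVP in the gas phase. Beside it stands a 24.9 kcal/mol barrier in electronic energy above the complex of the two partners at ωB97M-V/def2-TZVP//B3LYP-D3(BJ)/def2-SVP in the gas phase.

Where does the transition state lie? The transition state lies at 48% of the stretch of the path in which the bonds change. How far have the forming bonds come there, and does that make it early or late? Early or late is judged here by the bond orders: on average the two forming bonds have come 39% of their way at the transition state (early under 40%, late over 60%), which makes it early; the place on the way, in per cent of the stretch, is a second measure.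

Then N3-C5 and N1-C6 are the pair to read again. 75% of the way along the stretch of the path in which the bonds change, the electronic energy at B3LYP-D3(BJ)/def2-SVP in the gas phase lies 10.2 kcal/mol above the complex of the two partners; N3-C5 measures 1.85 Å (bond order 0.69), N1-C6 measures 1.66 Å (0.82). The point at 75% of that stretch is not the path's end: its energy stands 28.2 kcal/mol above the minimum at the product end of the path. In the calculation the step has a reaction energy that comes to -18.0 kcal/mol in electronic energy between the minima at the two ends of the path at B3LYP-D3(BJ)/def2-SVP in the gas phase.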